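In `[N-]=[N+]=[CH:4][C:1](N)=[O:2]>>[N-]=[N+]=[C:4]=[C:1](N)[OH:2]` the bond to be made is O2-H4 and the bond to be broken is C4-H4. The bonds that change in this step: a hydrogen-oxygen bond forms, a carbon-hydrogen bond breaks, a carbon-carbon single bond becomes a double bond and a carbon-oxygen double bond becomes a single bond; the members of its class, steps that start from one molecule, drawn from two public data sets and recomputed here, share this pattern. Of a structure only the changing bonds, and which of them have an atom in common, decide on membership; 9 non-hydrogen atoms is the largest member's size. The reactant is diazoacetamide, a chain of two carbon atoms with a diazo group at one end and a primary amide group at the other. C4 is the diazo carbon: it bears H4, a double bond to the inner diazo nitrogen, and a single bond to C1. The inner nitrogen carries the positive formal charge and the terminal nitrogen the negative one. C1 is the carbonyl carbon: besides C4 it bears the amino group and, by a double bond, O2. O2 is bonded to C1 alone in the reactant. C4 and O2 are both neighbours of C1. The step is a shift of H4 from C4 to O2 within one molecule, and the product is an isomer of the reactant. At the saddle point the reacting atoms H4, C4, C1 and O2 form a ring of four atoms. In the product the former H4 is bonded to O2 as part of a hydroxyl group, C1-C4 rises to a double bond and C1-O2 drops to a single bond. C4 now carries double bonds on both sides, to C1 and to the inner diazo nitrogen, and C1 bears the hydroxyl and amino groups. Both barriers count from the minimum at the reactant end of the path, at B3LYP-D3(BJ)/def2-SVP, with geometries and harmonic frequencies of that level, as an ideal gas at 298.15 K and 1 atm; in this class one molecule passes through the saddle point. To the electronic barrier are added the changes in zero-point energy and thermal enthalpy and the entropy term, which is minus the temperature times the change in entropy. In free energy the barrier of this step reads 48.1 kcal/mol, in electronic energy 50.5 kcal/mol: they differ by the correction, -2.4 kcal/mol. In the 160 steps counted for this class the median correction is -3.5 kcal/mol, four in five from -4.1 kcal/mol to -2.6 kcal/mol; this step's correction lies over that range. On a further step of the class take 3.5 kcal/mol off the electronic barrier and keep a margin of 0.9 kcal/mol: that held in at least four of five counted steps. Here: 50.5 kcal/mol less 3.5 kcal/mol leaves 47.0 kcal/mol, against 48.1 kcal/mol computed: 1.1 kcal/mol apart, outside the margin.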